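`CC1(C)C[C@H:4]2[C:3](=O)[O:8][C@@H:1]1[CH:2]=[CH:5]2>>O=[C:3]=[O:8].CC1(C)C[CH:4]=[CH:5][CH:2]=[CH:1]1`

`C[C@@]1(S(C)(=O)=O)C[C@H:4]2[C:3](=O)[O:8][C@@H:1]1[CH:2]=[CH:5]2>>O=[C:3]=[O:8].C[C@@]1(S(C)(=O)=O)C[CH:4]=[CH:5][CH:2]=[CH:1]1`

Each of the two reactions drawn here, read from left to right, is a retro-Diels-Alder loss of carbon dioxide from the bicyclic adduct of a 2-pyrone and an alkene.

The two structures differ at one carbon: the ring carbon bonded to C1 carries two methyl groups in the methyl member, and a methyl group and a methylsulfonyl group in the methylsulfonyl member. That carbon is itself outside the reacting atoms. It sits next to C1, an atom that loses a bond, and a methylene group links it to C4. Each starting molecule is a bridged bicyclic lactone with C1 and C4 as its bridgeheads. Three two-atom bridges join them: C2 and C5, which share a double bond; O8 and the carbonyl carbon C3; and the substituted carbon with its methylene group. In both members two bonds break, C4-C3 and C1-O8, and no new bond forms between atoms that were apart. In the same step O8-C3 rises to a double bond, C4-C5 and C2-C1 each rise to a double bond, and C5-C2 drops to a single bond. C3, O8 and the carbonyl oxygen make up the carbon dioxide. The other product is a six-membered carbon ring with two conjugated double bonds, and the substituted carbon keeps both its groups.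

A barrier means, for both members, the height above the reactant at its lowest located minimum; two barriers that lie 1.0 kcal/mol or less apart count as too close to call; each structure is the one optimised in the gas phase, with the solvent model added by a single-point calculation; the kind of energy and the level stay the same throughout: electronic energy, at B3LYP-D3(BJ)/def2-SVP.

In the gas phase the barrier is 32.1 kcal/mol for the methyl member and 31.3 kcal/mol for the methylsulfonyl member, a gap of 0.8 kcal/mol: too close to call.

The methyl member's barrier stands at 30.0 kcal/mol and the methylsulfonyl member's at 28.6 kcal/mol in a conductor-like polarizable continuum model of acetonitrile; the methylsulfonyl member's is the lower by 1.4 kcal/mol.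

With the change of medium the methyl member's barrier moves by -2.1 kcal/mol and the methylsulfonyl member's by -2.7 kcal/mol; the methylsulfonyl member's barrier less the methyl member's makes a gap of -0.8 kcal/mol before the change and of -1.4 kcal/mol after, a move of 0.6 kcal/mol.

Over 115 counted pairs, made of 117 reactions of this class, the median size of a barrier's move is 2.1 kcal/mol, that of a gap's move 0.3 kcal/mol; 0.5 kcal/mol or less is the move of eight gaps in ten; taken over the 26 pairs whose gap is called in the gas phase: the same order in the conductor-like model of acetonitrile in 23, the other order in none, too close to call in 3; the class's count takes in this pair too.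

When a further pair of the class is taken up, what the gap is in the gas phase serves as the estimate in the conductor-like model of acetonitrile, and eight of ten stay within 0.5 kcal/mol of that; against a gap's 0.3 kcal/mol, a barrier's own median move is 2.1 kcal/mol: twice as much or more; what is counted is what the change of medium does to a pair's gap, not the error of the continuum model.

For this pair the gap's move is 0.6 kcal/mol: beyond the 0.5 kcal/mol that covers eight cases of ten; in the gas phase the two are too close to call; in the conductor-like model of acetonitrile the methylsulfonyl member has the lower barrier.

How often such an estimate holds was counted on some computed cases of the class; for further cases it may hold less often.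

Outside that comparison, on the same geometries, the more reliable ωB97M-V/def2-TZVP gives gas-phase barriers of 39.1 kcal/mol for the methyl member and 39.0 kcal/mol for the methylsulfonyl member.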